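Student: If I quote a barrier for this rearrangement, how far does the number depend on the level at which it was evaluated?

Start with the ring of atoms in which the bonds change. Follow the chain in `CC(C)(C)[C@H:6]([CH:4]=[CH2:2])[O:7][C:8](C)=[CH2:1]`: C1 is doubly bonded to C8, C8 carries O7, O7 is attached to C6, C6 bears the vinyl group whose carbons are C4 and C2. That is a chain of six atoms with C1 and C2 as its open ends. In the product `CC(C)(C)/[CH:6]=[CH:4]\[CH2:2][CH2:1][C:8](C)=[O:7]` those ends are joined. So C1-C2 forms and O7-C6 breaks. Around them the double bonds change places. C8-O7 rises to a double bond, which gives the ketone, and C6-C4 rises to a double bond, which gives the new alkene next to the tert-butyl group. C1-C8 drops to a single bond, and C4-C2 drops to a single bond as well. At the saddle point the reacting atoms form a ring of six atoms, and the optimised structure has it as a boat.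

The saddle point and the minima on both sides were optimised at B3LYP-D3(BJ)/def2-SVP; each other level is a single point on those structures. Two questions are open. How high is the barrier at each level? And by how much does each level differ from the geometry's own?

A convention comes before any energy: what follows is electronic energy at B3LYP-D3(BJ)/def2-SVP in the gas phase wherever nothing else is named, with each barrier counted from the reactant at its lowest located minimum. For the geometry's own level the calculation finds a barrier in electronic energy above the reactant at its lowest located minimum at B3LYP-D3(BJ)/def2-SVP in the gas phase that comes to 32.2 kcal/mol. Take away the dispersion term and keep the basis set, and there is a barrier in electronic energy above the reactant at its lowest located minimum at B3LYP/def2-SVP//B3LYP-D3(BJ)/def2-SVP in the gas phase that comes to 35.1 kcal/mol. With the other basis set the same step has a barrier in electronic energy above the reactant at its lowest located minimum at B3LYP/6-31G(d)//B3LYP-D3(BJ)/def2-SVP in the gas phase that comes to 33.9 kcal/mol. Next in the list stands a barrier in electronic energy above the reactant at its lowest located minimum at PBE0-D3(BJ)/def2-TZVP//B3LYP-D3(BJ)/def2-SVP in the gas phase that comes to 34.7 kcal/mol. Then comes a barrier in electronic energy above the reactant at its lowest located minimum at M06-2X/6-311+G(d,p)//B3LYP-D3(BJ)/def2-SVP in the gas phase that comes to 39.4 kcal/mol. The remaining level yields a barrier in electronic energy above the reactant at its lowest located minimum at ωB97X-D/def2-SVP//B3LYP-D3(BJ)/def2-SVP in the gas phase that comes to 39.9 kcal/mol.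

Now the reaction energies, for two of the levels. The geometry's own level has a -16.5 kcal/mol reaction energy in electronic energy between the separate, relaxed molecules of the two sides at B3LYP-D3(BJ)/def2-SVP in the gas phase. Beside it stands a -14.7 kcal/mol reaction energy in electronic energy between the separate, relaxed molecules of the two sides at M06-2X/6-311+G(d,p)//B3LYP-D3(BJ)/def2-SVP in the gas phase.

Finally the shifts of the barrier, in the same order of levels. Set against B3LYP-D3(BJ)/def2-SVP, B3LYP/def2-SVP//B3LYP-D3(BJ)/def2-SVP raises the barrier, counted from the reactant at its lowest located minimum, by 2.8 kcal/mol, both in electronic energy in the gas phase. Set against B3LYP-D3(BJ)/def2-SVP, B3LYP/6-31G(d)//B3LYP-D3(BJ)/def2-SVP raises the barrier, counted from the reactant at its lowest located minimum, by 1.7 kcal/mol, both in electronic energy in the gas phase. Set against B3LYP-D3(BJ)/def2-SVP, PBE0-D3(BJ)/def2-TZVP//B3LYP-D3(BJ)/def2-SVP raises the barrier, counted from the reactant at its lowest located minimum, by 2.4 kcal/mol, both in electronic energy in the gas phase. Set against B3LYP-D3(BJ)/def2-SVP, M06-2X/6-311+G(d,p)//B3LYP-D3(BJ)/def2-SVP raises the barrier, counted from the reactant at its lowest located minimum, by 7.1 kcal/mol, both in electronic energy in the gas phase. Set against B3LYP-D3(BJ)/def2-SVP, ωB97X-D/def2-SVP//B3LYP-D3(BJ)/def2-SVP raises the barrier, counted from the reactant at its lowest located minimum, by 7.6 kcal/mol, both in electronic energy in the gas phase.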